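Notes to self on this step. The forecaster could see the structures, which bonds change, the level, the medium and what was being asked; it could see no number from the calculation. Here is the drawing it started from: `C[C:9](=O)[O:2]/[C:6](C)=[N:5]/C1CC1>>C[C:9](=O)[N:5](C1CC1)[C:6](C)=[O:2]`.

As drawn, from left to right, this step is a Mumm rearrangement.

Reading the left side: there is one molecule, with an acetyl group on O2. O2 sits on C6, which also carries a methyl group and is double-bonded to N5. N5 carries the cyclopropyl group, a three-membered ring. On the right, the acetyl carbon C9 sits on N5, and C6 is a carbonyl carbon double-bonded to O2. N5-C9 forms and O2-C9 breaks. C6-O2 rises to a double bond and C6-N5 drops to a single bond. O2 and N5 are both attached to C6, so the acetyl group only moves between two neighbours of one carbon.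

Now the forecast. The forecaster reasoned that the lone pair on N5 would attack the carbonyl carbon C9, and it reasoned that the double bond at C6 would shift toward O2. It pictured C9 bridging N5 and O2 while C6 held the other end of both. The forecaster thought the product should be the more stable side, and it concluded that a downhill step should lower the barrier somewhat. It argued that the bridged arrangement and the poor angle of approach at N5 would keep the barrier up. With no catalyst on hand, the barrier was expected to stay at the figure it guessed. The forecaster expected one concerted, roughly synchronous passage with C9 midway between O2 and N5. It reasoned that a downhill step should put the saddle point near the middle of the path rather than late. For the distances, the forecaster expected N5-C9 to be still stretched at the saddle point. It expected O2-C9 to be lengthened well beyond a normal ester bond yet slightly shorter than the forming bond. The forecaster reasoned that the carbon-oxygen bond should be the stronger partner and should lag in breaking.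

Now the optimised structures, beginning with the bond being made. The calculation has an N5-C9 distance of 1.43 Å at the product end of the path, and the saddle point shows an N5-C9 distance of 1.88 Å at the transition state. The forecast of 1.95 Å for N5-C9 is 0.07 Å longer than the calculated value and counts as a hit.

The other bond, for its part, shows an O2-C9 distance of 1.38 Å at the reactant end of the path and an O2-C9 distance of 1.76 Å at the transition state. The forecast of 1.85 Å for O2-C9 is 0.09 Å longer than the calculated value and counts as a hit.

How far have the bonds come? Bond orders are Wiberg bond orders in the IAO basis and charges are IAO charges, at B3LYP-D3(BJ)/def2-SVP. The two bonds in play stand with N5-C9 with a bond order of 0.44 at the transition state and O2-C9 with a bond order of 0.48. The two bonds at C6 come with C6-O2 with a bond order of 1.28 and C6-N5 with a bond order of 1.54. Measured against the whole change, N5-C9 has made 41% of its change in bond order, and O2-C9 has made 52% of its change in bond order. By this measure, the forecaster's guess that O2-C9 would lag in breaking does not hold. On average the two forming and breaking bonds stand at 46% of their change in bond order. As to where the saddle point lies on the path, the blind forecast that the transition state would be central holds: the saddle point is central.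

Charges next, each beside its value at the other point. The oxygen shows a charge of -0.33 e on O2 at the reactant end of the path and a charge of -0.44 e on O2 at the transition state. For the nitrogen the computed values are a charge of -0.32 e on N5 at the reactant end of the path and a charge of -0.27 e on N5 at the transition state. The acetyl carbon has a charge of 0.53 e on C9 at the reactant end of the path and a charge of 0.50 e on C9 at the transition state.

Now the energies. Energies are given in electronic energy at ωB97M-V/def2-TZVP//B3LYP-D3(BJ)/def2-SVP in the gas phase, unless something else is named, and a barrier is counted from the minimum at the reactant end of the path. The step as a whole comes to a reaction energy of -15.7 kcal/mol in electronic energy between the minima at the two ends of the path at ωB97M-V/def2-TZVP//B3LYP-D3(BJ)/def2-SVP in the gas phase.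

What does a surrounding continuum do to the climb? Going from the gas phase to a conductor-like polarizable continuum model of acetonitrile at B3LYP-D3(BJ)/def2-SVP, in electronic energy, lowers the barrier, counted from the reactant at its lowest located minimum, by 1.2 kcal/mol. Next case: going from the gas phase to a conductor-like polarizable continuum model of toluene at B3LYP-D3(BJ)/def2-SVP, in electronic energy, moves the barrier, counted from the reactant at its lowest located minimum, by 0.6 kcal/mol, which counts as about the same.

That leaves the height of the barrier itself. Keeping the structures of the saddle point and of the minima on both sides as B3LYP-D3(BJ)/def2-SVP gave them, the barrier in electronic energy above the minimum at the reactant end of the path in the gas phase is 18.5 kcal/mol at B3LYP-D3(BJ)/def2-SVP, 18.9 kcal/mol at B3LYP/6-31G(d), 18.3 kcal/mol at B3LYP-D3(BJ)/6-31G(d), 18.8 kcal/mol at ωB97X-D/6-311+G(d,p) and 19.3 kcal/mol at ωB97M-V/def2-TZVP. The blind forecast of 29.0 kcal/mol for the barrier in electronic energy above the minimum at the reactant end of the path at ωB97M-V/def2-TZVP//B3LYP-D3(BJ)/def2-SVP in the gas phase lies 9.7 kcal/mol over the calculated value.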